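For `FC(F)[C:1]#[N+:5][S-:8].C[C:4](C)=[CH:2]OC(F)(F)F>>C[C:4]1(C)[S:8][N:5]=[C:1](C(F)F)[C@H:2]1OC(F)(F)F`, the bonds to make are C1-C2 and S8-C4. The step drawn here, read from left to right, is a 1,3-dipolar cycloaddition of a nitrile sulfide to an alkene.

Left side, two molecules. `FC(F)[C:1]#[N+:5][S-:8]` is the nitrile sulfide: C1 is triple-bonded to N5, N5 carries a formal plus charge, and the terminal S8 on N5 carries a formal minus charge. C1 also bears a difluoromethyl group. `C[C:4](C)=[CH:2]OC(F)(F)F` is the alkene, with its double bond between C2 and C4. C4 bears two methyl groups. C2 bears one hydrogen and a trifluoromethoxy group, attached through its oxygen.

Right side, one molecule with no formal charges: `C[C:4]1(C)[S:8][N:5]=[C:1](C(F)F)[C@H:2]1OC(F)(F)F`. Its ring is five-membered, with one sulfur, one nitrogen and three carbons. C1-C2 is a new bond between the nitrile carbon and the alkene carbon that holds the oxygen substituent. S8-C4 is a new bond between the sulfur and the alkene carbon that holds the two methyl groups. No atom leaves, and no pair of bonded atoms on the left ends up unbonded on the right. C2-C4 drops to a single bond. C1-N5, triple on the left, is drawn double on the right. The drawing marks one stereocentre, at C2.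

In this class two molecules become one; for both reaction energies the reactant side's energy is taken off the product side's: a difference between the separate, relaxed molecules of the two sides; everything here is at B3LYP-D3(BJ)/def2-SVP in the gas phase, the geometries and harmonic frequencies too. This step's reaction energy is -49.2 kcal/mol in electronic energy and -45.5 kcal/mol with zero-point energy: a correction of +3.7 kcal/mol. The correction is a change in zero-point energy, the energy that every vibration keeps even at absolute zero: one molecule made from two has more vibrations than the two had together. Whatever the class, over 22,029 computed steps in which two molecules become one, the largest with 28 non-hydrogen atoms, the middle one of the corrections is +4.5 kcal/mol; four in five stay between +3.4 kcal/mol and +5.6 kcal/mol; without a class to go by, the estimate is the electronic reaction energy plus 4.5 kcal/mol, give or take 1.1 kcal/mol. That count is mostly of cycloadditions, though, and a whole class of any kind can lie outside its margin. Set apart as this class, 792 counted steps show a median correction of +3.8 kcal/mol, with +3.3 kcal/mol to +4.6 kcal/mol for four in five; this step lies inside that range. On a further step of the class the estimate of the reaction energy with zero-point energy is its electronic reaction energy plus 3.8 kcal/mol, give or take 0.8 kcal/mol (how far that range reaches from its median); the margins told here describe the correction's spread, not the reaction energy's accuracy. On this step the coarser rule gives -44.7 kcal/mol against -45.5 kcal/mol computed: 0.8 kcal/mol apart, inside the coarser rule's margin of 1.1 kcal/mol. The class's rule, worked likewise: -49.2 kcal/mol plus 3.8 kcal/mol gives -45.4 kcal/mol, 0.1 kcal/mol from the computed -45.5 kcal/mol, inside the class's margin of 0.8 kcal/mol; here the class's rule comes nearer. With the geometries unchanged, a better level, ωB97M-V/def2-TZVP, gives this step an electronic reaction energy of -56.8 kcal/mol.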